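One bond has to break in `CO[C:4]1=[CH:1][C@H:5](c2ccoc2)[C:3]1=O>>CO[C:4](/[CH:1]=[CH:5]\c1ccoc1)=[C:3]=O`: C3-C5, and none forms as drawn. As drawn, from left to right, this step is an electrocyclic ring opening of a cyclobutenone to a vinylketene. Before asking anything about the path, read the drawing with care. C3, C4, C1 and C5 make up a four-membered ring of carbon atoms. C3 is the carbonyl carbon, C4 carries the methoxy group and is double-bonded to C1, and C5 carries one hydrogen and the furan ring. The bond that parts therefore joins the carbonyl carbon to the ring carbon bearing the furan.

That break is one part of the bookkeeping. Comparing the two structures, C4-C1 drops to a single bond, C1-C5 rises to a double bond, and C3-C4 rises to a double bond. C3 ends up doubly bonded to both C4 and its oxygen. A drawing records the two ends and nothing in between, and a sceptic wants the middle measured. How stretched is C3-C5 at the saddle point? How far has it gone in bonding terms? Where do the other three bonds stand at that moment? Does charge gather at either end of the parting bond? And what does all this cost?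

Start with the distance. The calculation has a C3-C5 distance of 1.58 Å at the reactant end of the path, then a C3-C5 distance of 2.22 Å at the transition state. A distance alone leaves the bonding open, and that needs a definition: charges are IAO charges and bond orders are Wiberg bond orders in the IAO basis, at B3LYP-D3(BJ)/def2-SVP. On this measure, C3-C5 has made 65% of its change in bond order at the transition state. The optimised saddle point has C3-C5 with a bond order of 0.35. The same structure shows C3-C4 with a bond order of 1.27, C1-C5 with a bond order of 1.32 and C4-C1 with a bond order of 1.37.

Do these changes separate into distinct phases along the path? Along the path the bonds change in one stage. And where does the saddle point lie between reactant and product? The transition state is late.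

Next, the two ends of the parting bond, each compared with its own starting value. The charges are 0.35 e on C3 at the reactant end of the path, then 0.33 e on C3 at the transition state. The other end carries -0.15 e on C5 at the reactant end of the path, then -0.18 e on C5 at the transition state.

That leaves the energy, and its terms have to be fixed beforehand: unless something else is named, an energy here is an electronic energy at ωB97M-V/def2-TZVP on geometries from B3LYP-D3(BJ)/def2-SVP in the gas phase and a barrier is counted from the minimum at the reactant end of the path. How high is the climb? The ring opening comes out with a 34.6 kcal/mol barrier in electronic energy above the minimum at the reactant end of the path at ωB97M-V/def2-TZVP//B3LYP-D3(BJ)/def2-SVP in the gas phase. And where does the opened chain end up relative to the ring? For the whole step, the calculation arrives at a reaction energy that comes to 13.1 kcal/mol in electronic energy between the minima at the two ends of the path at ωB97M-V/def2-TZVP//B3LYP-D3(BJ)/def2-SVP in the gas phase.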